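Two reactions, as drawn: `C1C[C:6]1([OH:11])[CH2:13][C:5]#[N:3]>>[NH:3]=[C:5]=[CH2:13].C1C[C:6]1=[O:11]` and `[H]/N=[CH:9]\[C:10](=C)[CH:14](N)[OH:1]>>C=[C:10]=[CH:14]N.[H]/N=[CH:9]\[OH:1]`. Nothing is taken on trust here. Each claim is read off the drawings, atom by atom, and each height is left to the calculation.

What goes into the first reaction? One molecule, `C1C[C:6]1([OH:11])[CH2:13][C:5]#[N:3]`. It holds a ring of three carbons, and one ring carbon, C6, carries two things besides its ring neighbours. One is a hydroxyl group, oxygen O11 with hydrogen H11. The other is a methylene carbon, C13, which holds a cyano group made of C5 and N3. Which of these links are gone on the right-hand side? H11 has left its oxygen: O11-H11 breaks. H11 is found on nitrogen, and N3-H11 forms. The methylene carbon has left the ring carbon: C6-C13 breaks. One bond forms and two break. What becomes of the bonds in between? O11-C6 rises to a double bond, C13-C5 rises to a double bond, and C5-N3 drops from a triple bond to a double bond. Two molecules come out. `C1C[C:6]1=[O:11]` is cyclopropanone, the three-membered ring kept whole, with a carbonyl group where the hydroxyl group was. `[NH:3]=[C:5]=[CH2:13]` is a ketenimine, in which C5 holds a double bond to carbon on one side and a double bond to nitrogen on the other. Which atoms take part? H11, O11, C6, C13, C5 and N3, and at the saddle point the reacting atoms form a ring of six.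

What has to be settled before a height is quoted for this cleavage? All barriers here stand at ωB97M-V/def2-TZVP on geometries from B3LYP-D3(BJ)/def2-SVP in the gas phase; each barrier is counted from the minimum at the reactant end of the path. Zero-point and thermal terms come from a frequency calculation at B3LYP-D3(BJ)/def2-SVP, at 298.15 K. For the first reaction, in kcal/mol: 63.7 in electronic energy, 58.9 with zero-point energy, 58.8 as an enthalpy, 57.2 as a free energy (harmonic, 1 atm), 58.3 as a free energy (low modes after Grimme, 1 M).

What goes into the second reaction? Again one molecule, `[H]/N=[CH:9]\[C:10](=C)[CH:14](N)[OH:1]`, an open chain. C10 sits in the middle with three carbon neighbours. One is a terminal methylene carbon, joined by a double bond. One is C9, the carbon of an imine group whose nitrogen bears a hydrogen. One is C14, a saturated carbon that bears an amino group and a hydroxyl group with oxygen O1. Which links are gone at the end? The oxygen has left its carbon: C14-O1 breaks. The imine carbon has left the middle carbon: C10-C9 breaks. The oxygen is found on the imine carbon, and C9-O1 forms. C14-C10 rises to a double bond. O1 is drawn with its hydrogen on both sides of the arrow, and the hydroxyl group moves whole. The fragments are `C=[C:10]=[CH:14]N`, an allene with an amino group at one end, and `[H]/N=[CH:9]\[OH:1]`, an imidic acid. At the saddle point the reacting atoms, C9, C10, C14 and O1, form a ring of four.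

For the second reaction, in kcal/mol: 65.1 in electronic energy, 62.8 with zero-point energy, 62.4 as an enthalpy, 63.7 as a free energy (harmonic, 1 atm), 63.3 as a free energy (low modes after Grimme, 1 M).

Two conventions of the closing entry remain to be accounted for in both cleavages. Moving the standard state from 1 atm to 1 M leaves both free-energy barriers as they are: in each reaction one species goes in and one saddle point comes out. The low modes' treatment after Grimme moves the first reaction's barrier by +1.1 and the second's by -0.4 kcal/mol in the last step, apart from the standard state.

Now the two side by side, read off the drawings alone. Where are they alike? Each starts from a single molecule with a hydroxyl group on a saturated carbon, and each ends in two molecules. Each forms one bond and breaks two, and one of the broken bonds in each joins two carbons. Each leaves a fragment with two double bonds meeting at one carbon. In the first reaction that carbon is C5, and one of its double bonds runs to nitrogen. In the second reaction it is C10, and both of its double bonds run to carbon. Where do they part? The first reaction has a nitrile and a carbon ring, the second an imine, an amino group and an open chain. In the first reaction the oxygen stays on its carbon and gives up its hydrogen; in the second reaction the oxygen leaves its carbon and keeps its hydrogen. The ring of reacting atoms counts six in the first reaction and four in the second.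

Which of these contrasts can be stated from the changing bonds themselves? In the first reaction a hydrogen is among the atoms whose bonds form or break, in the second reaction none is; both start from one molecule and end as more than one. For the hydroxyl hydrogen's move to nitrogen and the hydroxyl group's move to the imine carbon, the calculation finds that zero-point energy shifts the first reaction's barrier by -4.8 and the second reaction's by -2.3 kcal/mol; 2.5 kcal/mol lies between the two steps, and the lower one is the first reaction's. With O11-H11 breaking and N3-H11 forming in the cyclopropanol, the frequencies are counted: the first reaction has seven modes above 2,500 cm-1 in the reactant and six at the saddle point; the second has eight and eight; in both the first count equals the number of bonds to hydrogen atoms. For the two cleavages, computed mode by mode, of the two zero-point steps the modes above 2,500 cm-1 give -5.2 in the first reaction and +0.2 kcal/mol in the second reaction, 5.4 kcal/mol apart, the lower in the first reaction; all other modes together give +0.4 and -2.5 kcal/mol. As in 78 of 100 pairs of this kind, the reaction with a hydrogen among the atoms whose bonds form or break has the lower zero-point step. The modes above 2,500 cm-1 are the stretches of the bonds to hydrogen; a hydrogen whose bond changes has no such stretch at the saddle point, and its zero-point energy comes off the barrier. For the cleavage of the cyanomethyl cyclopropanol, among the 250 reactions from one molecule, where a hydrogen goes from oxygen to nitrogen, the zero-point step has a median of -3.2 and its first and last tenth at -4.1 and -2.3 kcal/mol: the first reaction's, -4.8 kcal/mol, lies below the first. For the hydroxyl shift that splits the amino alcohol, among the 2,894 reactions from one molecule with no hydrogen among the atoms whose bonds form or break, whose changing bonds close a ring of four, the zero-point step has a median of -1.9 and its first and last tenth at -3.3 and -0.8 kcal/mol: the second reaction's, -2.3 kcal/mol, lies between these two tenths. Between the cyclopropanol cleavage and the hydroxyl shift, the computed outcome is that the second reaction's barrier is the higher in both: by 1.4 kcal/mol in electronic energy and by 5.0 kcal/mol in free energy (low modes after Grimme, 1 M), a gap wider by 3.6 kcal/mol.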